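`CC(C)C/[C:1](=[N:4]\C)[O:5][C:3](C)=O`

C1 carries an isobutyl group, N4 a methyl group and O5 an acetyl group whose carbonyl carbon is C3, in the step `CC(C)C/[C:1](=[N:4]\C)[O:5][C:3](C)=O>>CC(C)C[C:1]([N:4](C)[C:3](C)=O)=[O:5]`. C1 is thus bonded to both heteroatoms, with a double bond to N4 and a single bond to O5 as drawn in the reactant.

The step drawn here, read from left to right, is a Mumm rearrangement.

Comparing the two sides of the drawing, the acetyl group has moved from oxygen to nitrogen. The N4-C3 bond forms and the O5-C3 bond breaks in the same step. C1-N4 drops to a single bond, and C1-O5 rises to a double bond. How high is the saddle point of this transfer? How does the quoted figure vary with the kind of energy, and from which starting point is it counted? This discussion takes up those questions for this one saddle point.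

As a convention for what comes next, barriers are counted from the reactant at its lowest located minimum; unless something else is named they are given in electronic energy, in the gas phase, at ωB97M-V/def2-TZVP//B3LYP-D3(BJ)/def2-SVP. On this basis the calculation places the saddle point at a 19.4 kcal/mol barrier in electronic energy above the reactant at its lowest located minimum at ωB97M-V/def2-TZVP//B3LYP-D3(BJ)/def2-SVP in the gas phase.

The bare electronic energy is the start of a sequence of energy kinds. The next entry in that sequence is an 18.5 kcal/mol barrier in electronic energy with zero-point energy above the reactant at its lowest located minimum at ωB97M-V/def2-TZVP//B3LYP-D3(BJ)/def2-SVP in the gas phase. Moving on to thermal corrections, the calculation has an 18.3 kcal/mol barrier in enthalpy above the reactant at its lowest located minimum at ωB97M-V/def2-TZVP//B3LYP-D3(BJ)/def2-SVP in the gas phase. The free energy comes out as a 19.1 kcal/mol barrier in free energy (harmonic, 1 atm) above the reactant at its lowest located minimum at ωB97M-V/def2-TZVP//B3LYP-D3(BJ)/def2-SVP in the gas phase.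

The treatment of low modes after Grimme gives each vibration an entropy between that of a harmonic oscillator and that of a free rotor, closer to the rotor the softer the vibration, while zero-point energy and enthalpy stay harmonic. That treatment yields an 18.9 kcal/mol barrier in free energy (low modes after Grimme, 1 atm) above the reactant at its lowest located minimum at ωB97M-V/def2-TZVP//B3LYP-D3(BJ)/def2-SVP in the gas phase.

The standard state is the remaining choice among the free energies. The harmonic figure for this choice is a 19.1 kcal/mol barrier in free energy (harmonic, 1 M) above the reactant at its lowest located minimum at ωB97M-V/def2-TZVP//B3LYP-D3(BJ)/def2-SVP in the gas phase. Its counterpart with the Grimme treatment is an 18.9 kcal/mol barrier in free energy (low modes after Grimme, 1 M) above the reactant at its lowest located minimum at ωB97M-V/def2-TZVP//B3LYP-D3(BJ)/def2-SVP in the gas phase.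

The zero of the count is a separate matter. The path begins at a minimum of its own, and from that point the calculation has a 17.0 kcal/mol barrier in electronic energy above the minimum at the reactant end of the path at ωB97M-V/def2-TZVP//B3LYP-D3(BJ)/def2-SVP in the gas phase.

Where does the step lead? The step has a reaction energy of -19.3 kcal/mol in electronic energy between the minima at the two ends of the path at B3LYP-D3(BJ)/def2-SVP in the gas phase. It also has a reaction energy of -17.3 kcal/mol in electronic energy between the minima at the two ends of the path at ωB97M-V/def2-TZVP//B3LYP-D3(BJ)/def2-SVP in the gas phase.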